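The ring in which the bonds change holds four atoms at the saddle point of `C=[C:9](C)[NH:5][CH2:6][N:3](C)C>>[NH:5]=[CH2:6].C=[C:9](C)[N:3](C)C`: N3, C6, N5 and C9. In the starting molecule, C6 is a methylene carbon that links N5 to N3. N5 carries one hydrogen and is bonded to C9, and C9 also bears a methyl group and a methylene end joined by a double bond. N3 carries two methyl groups.

Which bonds have to change on the way to the two products? Comparing the drawn structures answers this. In `C=[C:9](C)[N:3](C)C`, N3 is bonded to C9, where N5 stood in the starting molecule, so N3-C9 is the new bond, while C9-N5 breaks and N3-C6 breaks. In `[CH2:6]=[NH:5]`, C6-N5 rises to a double bond. Two bonds break and one forms, and N5 keeps its hydrogen, as C6 keeps both of its own.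

Where do the structures come from? The saddle point and the minima on both sides were optimised at B3LYP-D3(BJ)/def2-SVP in the gas phase. Every other level below is a single point on those structures.

How high is the saddle point at the level of its own geometry? What follows is electronic energy at B3LYP-D3(BJ)/def2-SVP in the gas phase wherever nothing else is named, with each barrier counted from the minimum at the reactant end of the path. The calculation finds a barrier in electronic energy above the minimum at the reactant end of the path at B3LYP-D3(BJ)/def2-SVP in the gas phase that comes to 77.5 kcal/mol. For the two ends of the path, it has a reaction energy of 18.9 kcal/mol in electronic energy between the minima at the two ends of the path at B3LYP-D3(BJ)/def2-SVP in the gas phase.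

What does B3LYP/def2-SVP give as a single point? For the saddle point, this step has a barrier in electronic energy above the minimum at the reactant end of the path at B3LYP/def2-SVP//B3LYP-D3(BJ)/def2-SVP in the gas phase that comes to 80.4 kcal/mol. For the two ends of the path, there is a reaction energy of 19.1 kcal/mol in electronic energy between the minima at the two ends of the path at B3LYP/def2-SVP//B3LYP-D3(BJ)/def2-SVP in the gas phase. The dispersion term has its own entry here: at B3LYP-D3(BJ)/def2-SVP, in electronic energy, the D3(BJ) dispersion term lowers the barrier, counted from the minimum at the reactant end of the path, by 3.0 kcal/mol.

What remains is M06-2X/def2-TZVP, and the same two questions apply to it. For the saddle point, the calculation yields a barrier in electronic energy above the minimum at the reactant end of the path at M06-2X/def2-TZVP//B3LYP-D3(BJ)/def2-SVP in the gas phase that comes to 74.1 kcal/mol. For the two ends of the path, it yields a reaction energy of 17.8 kcal/mol in electronic energy between the minima at the two ends of the path at M06-2X/def2-TZVP//B3LYP-D3(BJ)/def2-SVP in the gas phase. Set beside the level of the geometry, the barrier shifts as follows: going from B3LYP-D3(BJ)/def2-SVP to M06-2X/def2-TZVP//B3LYP-D3(BJ)/def2-SVP, in electronic energy in the gas phase, lowers the barrier, counted from the minimum at the reactant end of the path, by 3.4 kcal/mol.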